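I start with the drawing: `C[N:6]1[C:5](=[O:2])[C:3](=O)[C:7](Cl)=[C:4]1CC#N>>C/[N:6]=[C:4](\CC#N)[C:7](Cl)=[C:3]=O.[C-:5]#[O+:2]`. The ring has five atoms. N6 carries a methyl group. C4, bonded to N6, carries the cyanomethyl group. C7, next to C4, carries chlorine. C5 and C3 are neighbouring carbonyl carbons, and C5 is also bonded to N6. Now I commit to what changes. N6-C5 breaks. C5-C3 breaks. C5 leaves with O2 as carbon monoxide, the second product. N6-C4 rises to a double bond. C7-C4 drops to a single bond. C3-C7 rises to a double bond. C3 ends as the middle carbon of a ketene. As drawn, from left to right, this step is a loss of carbon monoxide from a pyrrole-2,3-dione to an imidoylketene.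

How high is the climb? The forecaster reasoned that the barrier would come from cutting both bonds in one motion. It expected N6-C5 to be stiffened by the nitrogen lone pair reaching into the carbonyl. It expected C5-C3 to be already weak. The forecaster judged that the chlorine and the cyanomethyl group would do little to lower the barrier.

And the far end of the step? The forecaster reasoned that the step would lose the delocalization of that lone pair and a carbon-carbon bond that it here counted as strong, probably wrongly, since a bond between carbonyl carbons is comparatively weak. It expected the triple bond of carbon monoxide, a carbon-nitrogen pi bond and a ketene in return. It expected the ketene to be less stable than the carbonyl it would replace. The step should therefore end uphill in electronic energy.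

Now I turn to the calculation. Here the level is ωB97M-V/def2-TZVP//B3LYP-D3(BJ)/def2-SVP in the gas phase, energies are told in electronic energy and a barrier is measured from the reactant at its lowest located minimum, save where something else is named. The saddle point sits at a barrier of 46.9 kcal/mol at ωB97M-V/def2-TZVP//B3LYP-D3(BJ)/def2-SVP in the gas phase, in electronic energy, above the reactant at its lowest located minimum. The blind forecast of 45.0 kcal/mol for the barrier in electronic energy above the reactant at its lowest located minimum at ωB97M-V/def2-TZVP//B3LYP-D3(BJ)/def2-SVP in the gas phase proved 1.9 kcal/mol too low, which counts as a hit.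

I move along the kinds of energy, starting from the bare electronic value. Zero-point energy brings a barrier of 43.3 kcal/mol at ωB97M-V/def2-TZVP//B3LYP-D3(BJ)/def2-SVP in the gas phase, in electronic energy with zero-point energy, above the reactant at its lowest located minimum. The enthalpy of activation is the enthalpy difference between the saddle point and the reactant: electronic energy plus zero-point and thermal energy, plus the pressure-volume term. Enthalpy gives a barrier of 44.2 kcal/mol at ωB97M-V/def2-TZVP//B3LYP-D3(BJ)/def2-SVP in the gas phase, in enthalpy, above the reactant at its lowest located minimum. Free energy gives a barrier of 40.9 kcal/mol at ωB97M-V/def2-TZVP//B3LYP-D3(BJ)/def2-SVP in the gas phase, in free energy (harmonic, 1 atm), above the reactant at its lowest located minimum. With the treatment of low modes I read a barrier of 42.0 kcal/mol at ωB97M-V/def2-TZVP//B3LYP-D3(BJ)/def2-SVP in the gas phase, in free energy (low modes after Grimme, 1 atm), above the reactant at its lowest located minimum. I change the standard state once. The harmonic treatment there gives a barrier of 40.9 kcal/mol at ωB97M-V/def2-TZVP//B3LYP-D3(BJ)/def2-SVP in the gas phase, in free energy (harmonic, 1 M), above the reactant at its lowest located minimum. The low-mode treatment there gives a barrier of 42.0 kcal/mol at ωB97M-V/def2-TZVP//B3LYP-D3(BJ)/def2-SVP in the gas phase, in free energy (low modes after Grimme, 1 M), above the reactant at its lowest located minimum.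

Now I ask where the step leads. The path ends at a reaction energy of 33.0 kcal/mol at ωB97M-V/def2-TZVP//B3LYP-D3(BJ)/def2-SVP in the gas phase, in electronic energy, between the minima at the two ends of the path. I also note a reaction energy of 41.1 kcal/mol at B3LYP-D3(BJ)/def2-SVP in the gas phase, in electronic energy, between the minima at the two ends of the path. The separated molecules show a reaction energy of 35.3 kcal/mol at ωB97M-V/def2-TZVP//B3LYP-D3(BJ)/def2-SVP in the gas phase, in electronic energy, between the separate, relaxed molecules of the two sides. The blind forecast of 14.0 kcal/mol for the reaction energy in electronic energy between the separate, relaxed molecules of the two sides at ωB97M-V/def2-TZVP//B3LYP-D3(BJ)/def2-SVP in the gas phase proved 21.3 kcal/mol too low.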